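I start with the drawing: `C/[CH:9]=[CH:4]/[CH2:6][O:2][c:12]1[cH:7][cH:11][c:3](C2CC2)[cH:1][cH:10]1`. C9 carries a methyl group and is double-bonded to C4. C4 is joined to the methylene C6. C6 sits on the ether oxygen O2, and O2 sits on the ring carbon C12. Next to C12 stands C7, a ring carbon that carries a hydrogen. The cyclopropyl group sits on C3, across the ring from C12. The methyl group is the one group on the chain C6, C4, C9. I note that and move on.

Now I draw the change. The chair path is written `C/[CH:9]=[CH:4]/[CH2:6][O:2][c:12]1[cH:7][cH:11][c:3](C2CC2)[cH:1][cH:10]1>>C[C@H:9]([CH:4]=[CH2:6])[C@H:7]1[C:12](=[O:2])[CH:10]=[CH:1][C:3](C2CC2)=[CH:11]1`, and the boat path is written `C/[CH:9]=[CH:4]/[CH2:6][O:2][c:12]1cc[c:3](C2CC2)[cH:11][cH:7]1>>C[C@H:9]([CH:4]=[CH2:6])[C@@H:7]1[C:12](=[O:2])C=C[C:3](C2CC2)=[CH:11]1`. I check the bonds on both. C7-C9 forms. O2-C6 breaks. C12-O2 rises to a double bond, and C6-C4 rises to a double bond. C4-C9 drops to a single bond. C7-C12 drops to a single bond. C7-C11 drops to a single bond, and C11-C3 rises to a double bond. The ring ends as a ketone with its carbonyl at C12. C7 ends with a hydrogen and the new side chain.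

So the bonds are the same on both paths. What differs is the name. The six atoms O2, C6, C4, C9, C7 and C12 form the ring in which these bonds change. At the saddle point they lie roughly as in the chair form of cyclohexane on one path and as in its boat form on the other. The products are `[CH2:6]=[CH:4][C@@H:9](C)[C@@H:7]1[CH:11]=[C:3](C2CC2)[CH:1]=[CH:10][C:12]1=[O:2]` from the chair path and `[CH2:6]=[CH:4][C@@H:9](C)[C@H:7]1[CH:11]=[C:3](C2CC2)C=C[C:12]1=[O:2]` from the boat path. I compare them mark by mark. They differ in the drawn configuration at C7 and nowhere else.

What would one expect from the structures alone? The forecaster reasoned that the methyl group on C9 could lie pseudoequatorial in the chair. It reasoned that the boat would bring that methyl group closer to the ring carbons and add eclipsing. The forecaster thought that the cyclopropyl group on C3 was too remote to tell the paths apart. It argued that the flat, rigid ring would compress the chair-over-boat difference somewhat. The forecaster expected that the chair transition state would lie below the boat in electronic energy. It judged that the gap would be of the size usual for a single secondary substituent on a rearranging allyl fragment.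

The level is ωB97M-V/def2-TZVP//B3LYP-D3(BJ)/def2-SVP in the gas phase, the energies are given in electronic energy and a barrier is counted from the reactant at its lowest located minimum, unless something else is named. On the order of the two paths, the blind forecast that the chair path would have the lower barrier holds: the barrier in electronic energy above the reactant at its lowest located minimum at ωB97M-V/def2-TZVP//B3LYP-D3(BJ)/def2-SVP in the gas phase on the chair path, 39.5 kcal/mol, is lower than that on the boat path, 42.5 kcal/mol. Now the width of the gap: the blind forecast of 3.5 kcal/mol for the gap by which the chair path would lie below the other, both barriers taken in electronic energy above the reactant at its lowest located minimum at ωB97M-V/def2-TZVP//B3LYP-D3(BJ)/def2-SVP in the gas phase, came out 0.5 kcal/mol too large, which counts as a hit. The chair path is favoured over the boat path, of the paths computed, and the barrier in electronic energy above the reactant at its lowest located minimum at ωB97M-V/def2-TZVP//B3LYP-D3(BJ)/def2-SVP in the gas phase of the chair path lies 3.0 kcal/mol below that of the boat path.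

What about the products? The reaction energy in electronic energy between the reactant and the product, each at its lowest located minimum at ωB97M-V/def2-TZVP//B3LYP-D3(BJ)/def2-SVP in the gas phase on the boat path, 10.1 kcal/mol, and that on the chair path, 10.3 kcal/mol, are about the same.

I have the heights. Now I want the saddle points themselves. Before I read them, by bond order is meant the Wiberg bond order in the IAO basis, by charge the IAO charge, at B3LYP-D3(BJ)/def2-SVP. The transition state is central in both paths. I take the chair path: at the chair transition state, O2-C6 is further along than C7-C9. Turning to the boat, O2-C6 is further along than C7-C9 at the boat transition state. How far has O2-C6 come on each path? The share of its change in bond order that O2-C6 has made at the chair transition state, 75%, is smaller than that at the boat transition state, 82%. What of the new bond and the atoms around it? The two paths are about the same in the share of its change in bond order that C7-C9 has made, the charge on C7, the charge on O2, the charge on C6 and the charge on C9, all at the transition state.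

One more pair of barriers remains for me to set down: the barrier in electronic energy above the reactant at its lowest located minimum at B3LYP-D3(BJ)/def2-SVP in the gas phase on the boat path, 35.3 kcal/mol, is higher than that on the chair path, 33.4 kcal/mol.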